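Let us put the step on the board: `C[C:1](=[CH2:5])[CH2:8][S@:7](C)=[N:3]C(=O)c1c(F)c(F)c(F)c(F)c1F>>C[C:1]([CH2:5][N:3](C(=O)c1c(F)c(F)c(F)c(F)c1F)[S:7]C)=[CH2:8]`.

The forecaster reasoned that the nitrogen lone pair would attack C5 and that C8-S7 would break in the same concerted move. The step drawn here, read from left to right, is a [2,3] rearrangement of an allyl sulfilimine to an N-allyl sulfenamide. Let us read the drawing slowly before we go on. Sulfur S7 carries a methyl group, the allyl carbon C8 and a double bond to N3, and N3 carries the pentafluorobenzoyl group. On the right, N3 holds C5, the sulfur and the acyl group, and the sulfur keeps its methyl group. C5-N3 forms, C8-S7 breaks, C1-C8 rises to a double bond, and C5-C1 and S7-N3 each drop to a single bond.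

The forecaster argued that a charge-separated sulfur-nitrogen unit would give way to a neutral sulfenamide with a new carbon-nitrogen single bond. It reasoned that the pentafluorobenzoyl group would make N3 a poorer nucleophile and would also enlarge the driving force. The forecaster also reasoned that the methyl group on C1 would help the attack at C5 and ease the weakening of C8-S7. It concluded that the step would be strongly exothermic and that the transition state would therefore lie early. The forecaster expected the step to run at or near room temperature. It inferred its figure for the barrier from that readiness. An early transition state should leave C5-N3 still long and C8-S7 stretched by a small amount.

Now we put the guessing aside and turn to the calculation. The level is ωB97M-V/def2-TZVP//B3LYP-D3(BJ)/def2-SVP in the gas phase, the energies are given in electronic energy and a barrier is counted from the reactant at its lowest located minimum, unless something else is named. The calculation locates a saddle point with a single imaginary frequency of 228i cm-1. Reaching it takes a 25.7 kcal/mol barrier in electronic energy above the reactant at its lowest located minimum at ωB97M-V/def2-TZVP//B3LYP-D3(BJ)/def2-SVP in the gas phase. The blind forecast of 22.0 kcal/mol for the barrier in electronic energy above the reactant at its lowest located minimum at ωB97M-V/def2-TZVP//B3LYP-D3(BJ)/def2-SVP in the gas phase proved 3.7 kcal/mol too low. For the step as a whole we write down a reaction energy of -20.3 kcal/mol in electronic energy between the reactant and the product, each at its lowest located minimum at ωB97M-V/def2-TZVP//B3LYP-D3(BJ)/def2-SVP in the gas phase.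

With the energies on the board, we turn to the geometry of the saddle point. For the carbon-nitrogen bond, the optimised path has C5-N3 at 1.47 Å at the product end of the path, and the saddle point has C5-N3 at 2.27 Å at the transition state. The forecast of 2.15 Å for C5-N3 proved 0.12 Å too short, which counts as a hit. At the carbon-sulfur bond, we read C8-S7 at 1.87 Å at the reactant end of the path, and the saddle point has C8-S7 at 2.54 Å at the transition state. The forecast of 2.40 Å for C8-S7 proved 0.14 Å too short, which counts as a hit.

Then comes the question of where the saddle point sits on the path. The bond orders are of Wiberg's kind, in the IAO basis and the charges are IAO charges, at B3LYP-D3(BJ)/def2-SVP. The two bonds drawn as changing carry a bond order of 0.28 for C5-N3 at the transition state and a bond order of 0.32 for C8-S7. The allyl backbone carries a bond order of 1.45 for C1-C8 and a bond order of 1.46 for C5-C1. Around the sulfur we compare S7 with a charge of 0.86 e at the reactant end of the path with S7 with a charge of 0.52 e at the transition state. At the nitrogen we set N3 with a charge of -0.68 e at the reactant end of the path beside N3 with a charge of -0.55 e at the transition state. Of the stretching of the two forming and breaking bonds in the imaginary mode, C5-N3 makes up 70%. The path has a single stage, and along the path C8-S7 changes before C5-N3. C5-N3 has covered 29% of the way to its product bond order at the transition state, and C8-S7 has covered 64% of the way to its product bond order. On average the two forming and breaking bonds stand at 46% of their change in bond order. The blind forecast that the transition state would be early does not hold: the transition state is central.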